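The question is which bonds change in the step `O=[C:4]1[O:5][CH2:7][C@H:9]1Cl>>O=[C:4]=[CH:9]Cl.[O:5]=[CH2:7]`, and how high its barrier stands.

Start with the structures. C4 is the carbonyl carbon: it bears the oxygen outside the ring and is bonded to the ring oxygen O5 and to C9, so the ester group lies inside the ring. C9, next to the carbonyl group, carries the chlorine and one hydrogen and is the stereocentre of `O=[C:4]1[O:5][CH2:7][C@H:9]1Cl`. C7 is a methylene group between O5 and C9. The ring of the reactant has four members, in the sequence C4, O5, C7, C9.

Now compare the two sides of the arrow. On the right stand two molecules, the chloroketene `O=[C:4]=[CH:9]Cl` and formaldehyde `[CH2:7]=[O:5]`. C4 and C9 end up in the chloroketene, O5 and C7 in formaldehyde, so the ring is cut at two bonds that share no atom. C9-C7 breaks and O5-C4 breaks. No new bond joins atoms that were apart. The two ring bonds that remain change in kind: C9-C4 rises to a double bond and C7-O5 rises to a double bond. The other groups stay where they are: C4 keeps its outer oxygen and now has two double bonds, C9 keeps the chlorine and the hydrogen, and C7 keeps both hydrogens. C9 has three neighbours in the product, so the stereocentre is lost. Read backwards, the step joins the carbon-carbon double bond of the chloroketene to the carbon-oxygen double bond of formaldehyde, closing the ring.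

Each number in a solvent rests on single points at the gas-phase geometries, in electronic energy at B3LYP-D3(BJ)/def2-SVP, and is set against the gas phase; the barrier is counted from the minimum at the reactant end of the path; up to 0.5 kcal/mol counts as about the same. The calculation finds a barrier of 53.9 kcal/mol in the gas phase. In the conductor-like model acetonitrile raises the barrier by 1.1 kcal/mol and toluene raises it by 0.7 kcal/mol. In SMD acetonitrile raises the barrier by 1.9 kcal/mol and toluene raises it by 1.4 kcal/mol. For acetonitrile SMD leaves the barrier 0.8 kcal/mol above the conductor-like model's, the larger of the two gaps between the models. The charges are IAO charges. The labelled atoms are C4, O5, C7 and C9, the ring atoms of the reactant as drawn, and the bonds that change at them are C9-C7 and O5-C4, which break, and C9-C4 and C7-O5, which rise to double bonds. Signs aside, the labelled atoms bear 0.12 e more charge at the transition state than at the reactant end of the path. Take 100 steps computed alike whose labelled atoms bear over 0.10 e more charge, signs aside, at the transition state: acetonitrile in the conductor-like model lowers the barrier in 64 of them, leaves it about the same in 21 and raises it in 15; this step is among the 15 with the higher barrier; in SMD acetonitrile raises this step's barrier.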